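`O=[C:6](C[C:8](O)=[O:3])[CH2:5][NH2:2]`

Four bonds have to be made or broken, C8-C6, O3-H2, C5-C6 and N2-H2, in the step `O=[C:6](C[C:8](O)=[O:3])[CH2:5][NH2:2]>>O=[C:6]1C[C:8]1(O)[OH:3].[NH:2]=[CH2:5]`. The steps classed with this one are steps that start from one molecule, taken from a public data set and computed anew; they share one pattern of bonds with it: a carbon-carbon bond forms, a hydrogen-oxygen bond forms, a carbon-carbon bond breaks, a hydrogen-nitrogen bond breaks, a carbon-nitrogen single bond becomes a double bond and a carbon-oxygen double bond becomes a single bond. Of a structure only the changing bonds, and which of them have an atom in common, decide on membership; 10 non-hydrogen atoms is the largest member's size.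

What is the reactant? It is an open chain of four carbons with a primary amine at one end and a carboxylic acid at the other. C5 is a methylene carbon that carries the amino nitrogen N2, and N2 bears two hydrogens, one of them H2. C5 is bonded to C6, a ketone carbon. An unlabelled methylene group joins C6 to C8, the acid carbon, and C8 bears a hydroxyl group and the doubly bonded oxygen O3.

Where does each bond change? The chain is cut at C5-C6, which breaks. H2 changes partner: N2-H2 breaks and O3-H2 forms. C8-C6 forms between two carbons already linked through the unlabelled methylene group. C5-N2 rises to a double bond, and C8-O3 drops to a single bond. At the saddle point the reacting atoms C8, O3, H2, N2, C5 and C6 form a ring of six atoms.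

What comes out? Two molecules stand on the product side. One is an imine with a methylene end, in which N2 now bears one hydrogen. The other is a cyclopropanone, new in its three-membered ring of C6, C8 and the methylene carbon, and its C8 now bears two hydroxyl groups.

In this class one molecule passes through the saddle point; its barriers here are measured from the minimum at the reactant end of the path, at B3LYP-D3(BJ)/def2-SVP, on that level's own geometries and harmonic frequencies, the gas ideal at 1 atm, 298.15 K. To the electronic barrier are added the changes in zero-point energy and thermal enthalpy and the entropy term, which is minus the temperature times the change in entropy. This step's barrier is 92.3 kcal/mol in electronic energy and 89.9 kcal/mol in free energy: a correction of -2.4 kcal/mol. Among 53 steps of this class the correction runs from -3.8 kcal/mol to -1.2 kcal/mol in four cases of five, with -2.5 kcal/mol as its median; the step told here lies inside that range. A margin of 1.3 kcal/mol around the electronic barrier less 2.5 kcal/mol took in at least four in five of these steps: keep it for a further step. On this step the rule predicts 89.8 kcal/mol, the calculation finds 89.9 kcal/mol, 0.1 kcal/mol away, inside the margin.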